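`CC(C)/[CH:6]=[S+:1]/[O-:2].COC[C:3](C)=[CH2:9]>>COC[C@:3]1(C)[O:2][S:1][C@@H:6](C(C)C)[CH2:9]1`

`CC(C)/[CH:6]=[S+:1]/[O-:2].C[C:3](C1CC1)=[CH2:9]>>CC(C)[C@H:6]1[S:1][O:2][C@:3](C)(C2CC2)[CH2:9]1`

Taken from left to right as drawn, the one reaction is a 1,3-dipolar cycloaddition of a sulfine (a thiocarbonyl oxide) to an alkene and so is the other.

The two reactions differ at one place: the methoxymethyl member carries a methoxymethyl group on C3 where the cyclopropyl member carries a cyclopropyl group. On the left-hand side of each reaction stand two separate molecules. One is the sulfine, common to both members, in which C6 bears an isopropyl group and is double-bonded to S1, with S1 positively charged and joined to the negatively charged O2. The other is an alkene, whose C3 bears a methyl group and the varied group and whose C9 is the methylene end of the C9-C3 double bond. On the right-hand side of each reaction stands one molecule with a ring of five atoms: O2, S1, C6, C9 and C3. Two bonds are new in both members: C6-C9 and O2-C3. C6-S1 drops to a single bond, C9-C3 drops to a single bond, and the formal charges on S1 and O2 are gone. The varied group is attached directly to C3 on both sides: on the left-hand side to an alkene carbon, on the right-hand side to the ring carbon that carries O2. In the methoxymethyl member the link to C3 is the group's methylene carbon, and its oxygen stands two bonds from C3; in the cyclopropyl member the link is a carbon of its three-membered ring.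

Lower means further towards the negative; at 1.0 kcal/mol or less apart, two reaction energies are too close to call; at neither level is a structure relaxed again: reactants and products stand as optimised at B3LYP-D3(BJ)/def2-SVP; what is compared throughout is the electronic reaction energy in the gas phase; a reaction energy is, for both members, the difference between the separate, relaxed molecules of the two sides, left-hand side subtracted from right-hand side.

Taken at B3LYP-D3(BJ)/def2-SVP, the reaction energy is -48.7 kcal/mol in the methoxymethyl member's case and -47.2 kcal/mol in the cyclopropyl member's: a difference of 1.5 kcal/mol, and the methoxymethyl member lies lower.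

At B3LYP-D3(BJ)/def2-TZVP the reaction energy of the methoxymethyl member is -29.3 kcal/mol and that of the cyclopropyl member -28.3 kcal/mol; neither is named as the lower, since 1.0 kcal/mol is too close to call.

Run the cyclopropyl member's reaction forwards and the methoxymethyl member's backwards, on paper: the energy of that exchange is the cyclopropyl member's reaction energy less the methoxymethyl member's.

The shifts from B3LYP-D3(BJ)/def2-SVP to B3LYP-D3(BJ)/def2-TZVP are +19.4 kcal/mol (the methoxymethyl member) and +18.9 kcal/mol (the cyclopropyl member): the difference goes from +1.5 kcal/mol to +1.0 kcal/mol, a change of 0.5 kcal/mol.

For 480 pairs from 376 reactions of the class, the median sizes are 18.3 kcal/mol for the shift of a reaction energy and 0.6 kcal/mol for the change of a difference; in eight pairs out of ten the change stays at 1.5 kcal/mol or less; a lower member can be named at B3LYP-D3(BJ)/def2-SVP in 374 pairs: at B3LYP-D3(BJ)/def2-TZVP the same member is lower in 329, the other in 2, and the call is too close in 43; that count includes this pair.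

Looking ahead to the next pair of this class, the difference at B3LYP-D3(BJ)/def2-SVP is kept as the estimate at B3LYP-D3(BJ)/def2-TZVP, with 1.5 kcal/mol either way covering eight cases out of ten; the lower member stays the lower in 329 of 374 pairs that can be ranked; one reaction energy alone shifts by 18.3 kcal/mol in the median, at least double the 0.6 kcal/mol of a difference; the accuracy of either level is not what these counts test.

The rule, applied to this pair, misses by 0.5 kcal/mol, within the 1.5 kcal/mol allowed; at B3LYP-D3(BJ)/def2-SVP the lower reaction energy belongs to the methoxymethyl member; at B3LYP-D3(BJ)/def2-TZVP the call is too close.

How often such an estimate holds was counted on some computed cases of the class; for further cases it may hold less often.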